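Which bonds change, and between which atoms, in the step `[BH3-:1][NH3+:9].C1CC[C:2](=[O:4])C1>>[BH2:1][NH2:9].C1CC[CH:2]([OH:4])C1`? The step drawn here, read from left to right, is a transfer of two hydrogens from an amine borane to a carbonyl group.

In the amine borane, B1 and N9 are bonded to each other. B1 bears a formal negative charge and three hydrogens, among them H1; N9 bears a formal positive charge and three hydrogens, among them H9. The other reactant is cyclopentanone: its carbonyl carbon C2 belongs to a five-membered ring, is flanked by two ring methylene groups and is double-bonded to O4. H1 passes from B1 to C2: B1-H1 breaks and H1-C2 forms. H9 passes from N9 to O4: H9-N9 breaks and H9-O4 forms. C2-O4 drops to a single bond. The products as drawn are cyclopentanol and aminoborane, which has two hydrogens each on B1 and N9 and no formal charges.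

Barriers are heights above the separated molecules; all barriers rest on electronic energies from B3LYP-D3(BJ)/def2-SVP; a solvent model enters by single points alone, on the geometries optimised in the gas phase. The barrier of this step is 2.7 kcal/mol in the gas phase, 8.6 kcal/mol in a conductor-like polarizable continuum model of toluene: the change of medium shifts the barrier by +5.9 kcal/mol. Across the 62 steps counted in this class, the shifts centre on a median of +5.3 kcal/mol, with eight of ten inside +4.6 kcal/mol to +5.9 kcal/mol; this step belongs to those counted and lies at the upper edge of that span. As for a further step of this class, the estimate of the barrier in the conductor-like model of toluene is the value in the gas phase plus 5.3 kcal/mol; that estimate has a margin of 0.7 kcal/mol (so far does the span reach from its median); the margin tells how well the one medium's barrier can stand in for the other's, nothing on the continuum model's accuracy. This step's barrier by the rule is 2.7 kcal/mol plus 5.3 kcal/mol, which is 8.0 kcal/mol; the calculation in the conductor-like model of toluene gives 8.6 kcal/mol, so that 0.6 kcal/mol lies between the two, inside the margin; the barrier in the gas phase, left as it is, lies 5.9 kcal/mol from the value computed in the conductor-like model of toluene.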